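`C/[C:1](N)=[C:8](/N)C[NH:3][C:5]#N`

Let us start with the bonds. C1-C5 forms, N3-C8 forms, and N3-C5 breaks. Here is the reactant with its labels, `C/[C:1](N)=[C:8](/N)C[NH:3][C:5]#N`, and here is the product, `C[C@:1](N)([C:5]#N)[C@@:8]1(N)C[NH:3]1`.

We read the reactant slowly. C1 and C8 are the two carbons of the alkene, and each of them bears an amino group; C1 also bears a methyl group. C8 carries a methylene group, that methylene is bonded to N3, and N3 holds the cyano carbon C5. In the product the cyano group stands on C1, and N3 is bonded to C8, so N3, the methylene carbon and C8 make a ring of three atoms. C8-C1 drops to a single bond. The cyano group is handed from nitrogen to carbon while the nitrogen takes the neighbouring carbon of the former alkene.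

At the saddle point the reacting atoms C1, C5, N3 and C8 form a ring of four atoms. That saddle point and the minima on both sides of it were optimised at B3LYP-D3(BJ)/def2-SVP; every other level we look at is a single point on those same structures.

What do we want to know? How high is the barrier at the geometry's own level? What do the other levels give for it? And what does the dispersion term do to it?

Before any energy goes on the board, we fix the convention: the level is B3LYP-D3(BJ)/def2-SVP in the gas phase and the energies are given in electronic energy, unless something else is named; a barrier is counted from the minimum at the reactant end of the path.

Now the barriers: the barrier in electronic energy above the minimum at the reactant end of the path in the gas phase, always with the saddle point and the minima on both sides as optimised at B3LYP-D3(BJ)/def2-SVP, comes to 57.4 kcal/mol at B3LYP-D3(BJ)/def2-SVP, 58.6 kcal/mol at B3LYP/def2-SVP and 57.3 kcal/mol at ωB97M-V/def2-TZVP.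

The reaction energies get their own corner of the board. For the geometry's own level we write a 12.1 kcal/mol reaction energy in electronic energy between the minima at the two ends of the path at B3LYP-D3(BJ)/def2-SVP in the gas phase. Beside it we write a 13.2 kcal/mol reaction energy in electronic energy between the minima at the two ends of the path at B3LYP/def2-SVP//B3LYP-D3(BJ)/def2-SVP in the gas phase. The third entry is a 5.9 kcal/mol reaction energy in electronic energy between the minima at the two ends of the path at ωB97M-V/def2-TZVP//B3LYP-D3(BJ)/def2-SVP in the gas phase.

Then the shifts in the barrier. As for dispersion, at B3LYP-D3(BJ)/def2-SVP, in electronic energy, the D3(BJ) dispersion term lowers the barrier, counted from the minimum at the reactant end of the path, by 1.2 kcal/mol. As for the remaining level, set against B3LYP-D3(BJ)/def2-SVP, ωB97M-V/def2-TZVP//B3LYP-D3(BJ)/def2-SVP moves the barrier, counted from the minimum at the reactant end of the path, by 0.0 kcal/mol, which counts as about the same, both in electronic energy in the gas phase.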